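A: The forecaster had the two structures, the bonds that change, the level and the medium. It had no number from the calculation: no energy, no distance, no bond order.

B: Then start with what it had.

A: The step as drawn runs `C[C:1]1=[CH:6][C:8](=O)[C@@H:3]1C1OCCO1>>C/[C:1]([CH:6]=[C:8]=O)=[CH:3]/C1OCCO1`.

B: Read the left side for me.

A: It holds a four-membered ring of C1, C6, C8 and C3. C1 carries the methyl group, C8 the carbonyl oxygen and C3 the dioxolane ring. C1 and C6 share the ring double bond.

B: And the right side?

A: The ring is gone. C8-C3 breaks, C1-C3 rises to a double bond, C8-C6 rises to a double bond, and C6-C1 drops to a single bond.

B: What name does the step go by?

A: The step drawn here, read from left to right, is an electrocyclic ring opening of a cyclobutenone to a vinylketene.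

B: What did the forecaster make of the height of the climb?

A: The forecaster reasoned that the carbonyl on C8 would let the breaking bond mix with the carbonyl pi system. It expected the ketene to begin forming as that bond lengthens. The forecaster thought the methyl on C1 and the oxygen-bearing group on C3 would stabilise the conjugation of the vinylketene. It concluded that these features should lower the barrier, and it guessed a figure on that reasoning.

B: And the geometry at the top?

A: The forecaster expected C8-C3 at the transition state to stand between a single bond and the separation in the open ketene. The forecaster pictured the twist at the two ring ends as part-way done. It concluded that the transition state would be central.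

B: Now the calculation. How high is it?

A: What follows is free energy (harmonic, 1 M) at ωB97M-V/def2-TZVP on geometries from B3LYP-D3(BJ)/def2-SVP in the gas phase wherever nothing else is named, with each barrier counted from the reactant at its lowest located minimum. The climb comes out as a 29.6 kcal/mol barrier in free energy (harmonic, 1 M) above the reactant at its lowest located minimum at ωB97M-V/def2-TZVP//B3LYP-D3(BJ)/def2-SVP in the gas phase. The blind forecast of 26.0 kcal/mol for the barrier in free energy (harmonic, 1 M) above the reactant at its lowest located minimum at ωB97M-V/def2-TZVP//B3LYP-D3(BJ)/def2-SVP in the gas phase lies 3.6 kcal/mol under the calculated value.

B: And the two ends of the step?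

A: The calculation has a reaction energy in free energy (harmonic, 1 M) between the separate, relaxed molecules of the two sides at ωB97M-V/def2-TZVP//B3LYP-D3(BJ)/def2-SVP in the gas phase that comes to 0.4 kcal/mol. The path has a single stage.

B: Then the bond that breaks.

A: The optimised structures give a C8-C3 distance of 1.57 Å at the reactant end of the path and a C8-C3 distance of 2.19 Å at the transition state. The forecast of 2.15 Å for C8-C3 is 0.04 Å shorter than the calculated value and counts as a hit.

B: What happens to the charges at the two ends of that bond?

A: Charges are IAO charges and bond orders are Wiberg bond orders in the IAO basis, at B3LYP-D3(BJ)/def2-SVP. The carbonyl end shows a charge of 0.38 e on C8 at the reactant end of the path and a charge of 0.43 e on C8 at the transition state. The other end shows a charge of -0.18 e on C3 at the reactant end of the path and a charge of -0.29 e on C3 at the transition state.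

B: How far have the bonds come?

A: The bond that breaks has a C8-C3 bond order of 0.36. Beside it stand a C8-C6 bond order of 1.35, a C1-C3 bond order of 1.34 and a C6-C1 bond order of 1.37. C8-C3 has covered 64% of the way to its product bond order. The blind forecast that the transition state would be central does not hold: this is a late transition state.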